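We begin with what the forecaster has on the board: the structures and the list of bonds that change, and no number from any calculation. So let us draw what it sees. The step is `COC(=O)[C@H:6]1[CH2:5][C@@H:2]2[CH:11]=[CH:8][C@H:7]1[CH:3]=[CH:9]2>>COC(=O)[CH:6]=[CH2:5].[cH:2]1[cH:11][cH:8][cH:7][cH:3][cH:9]1`. The step drawn here, read from left to right, is a retro-Diels-Alder loss of an alkene from a bicyclooctadiene to an arene.

Let us walk around the left-hand side together. C6 carries the ester group, C5 is a plain methylene, and these two carbons form a two-carbon bridge. The bridge is tied to a six-membered ring at C2 and C7. That ring runs through C2, C11, C8, C7, C3 and C9, with double bonds drawn at C11-C8 and C3-C9. When C2-C5 and C7-C6 break, C6-C5 rises to a double bond. The bridge leaves as `C=CC(=O)OC`, and the ring we have just traced becomes `c1ccccc1`.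

Now we follow the forecaster's reasoning. The forecaster reasoned that the step should be strongly downhill once the fragments separate, with the new benzene ring as its driving force. It reasoned that the transition state should therefore lie early on the path. The forecaster argued that C6 would take on radical or partial charge character as C7-C6 breaks, and that the adjacent carbonyl group would delocalize it. The forecaster thought that C5 would have no such help. C7-C6 was therefore expected to be the longer of the two breaking bonds at the transition state. For the height of the barrier, the forecaster judged that unsubstituted bicyclic dienes of this type would fragment only at elevated temperature. It expected the ester to lower that barrier somewhat by stabilizing an asynchronous transition state.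

Let us turn to the calculation and take the methylene side of the bridge. The path starts with a C2-C5 distance of 1.57 Å at the reactant end of the path and reaches a C2-C5 distance of 1.94 Å at the transition state. The forecast of 2.15 Å for C2-C5 was 0.21 Å too long. The ester-bearing side opens with a C7-C6 distance of 1.59 Å at the reactant end of the path and arrives at a C7-C6 distance of 2.24 Å at the transition state. The forecast of 2.30 Å for C7-C6 was 0.06 Å too long, which counts as a hit.

How high is the climb to this structure? Barriers are counted from the minimum at the reactant end of the path; unless something else is named they are given in electronic energy, in the gas phase, at ωB97M-V/def2-TZVP//B3LYP-D3(BJ)/def2-SVP. The calculation puts the step at a barrier in electronic energy above the minimum at the reactant end of the path at ωB97M-V/def2-TZVP//B3LYP-D3(BJ)/def2-SVP in the gas phase that comes to 30.0 kcal/mol. The blind forecast of 37.0 kcal/mol for the barrier in electronic energy above the minimum at the reactant end of the path at ωB97M-V/def2-TZVP//B3LYP-D3(BJ)/def2-SVP in the gas phase was 7.0 kcal/mol too high. For the whole step we write down a -5.4 kcal/mol reaction energy in electronic energy between the minima at the two ends of the path at ωB97M-V/def2-TZVP//B3LYP-D3(BJ)/def2-SVP in the gas phase.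

Next we look at the electrons in the bonds. By bond order is meant the Wiberg bond order in the IAO basis, by charge the IAO charge, at B3LYP-D3(BJ)/def2-SVP. How far has each bond come? The bond order of C2-C5 at the transition state, 0.56, is larger than that of C7-C6, 0.38. The ring bonds at C2 show a C2-C11 bond order of 1.16 at the transition state and a C2-C9 bond order of 1.17. Those at C7 show a C8-C7 bond order of 1.22 and a C7-C3 bond order of 1.23. The two drawn double bonds of the ring show a C11-C8 bond order of 1.68 and a C3-C9 bond order of 1.67, and the departing bridge shows a C6-C5 bond order of 1.34. Along the path the bonds change in one stage. C2-C5 has covered 41% of the way to its product bond order at the transition state, and C7-C6 has covered 59% of the way to its product bond order. The two breaking bonds have made 50% of their change in bond order on average, and the calculation gives a synchronicity of 0.82 at the transition state. On the position of the transition state, the blind forecast that the transition state would be early does not hold: the saddle point is central.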